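The reactant `C/[N:8]=[N:1]/[C:9](N)=[O:2]` is an open chain. N8 carries a methyl group and is doubly bonded to N1. N1 is singly bonded to C9, the carbon of a carbonyl group whose oxygen is O2, and C9 also bears an amino group. In the product `C[n:8]1[o:2][c:9](N)[n:1]1` the same four labelled atoms make up a ring of four atoms, with the methyl group still on N8 and the amino group still on C9. One new bond is needed for this: N8-O2 forms, joining the two ends of the chain N8, N1, C9, O2. No bond breaks.

From the structures alone the forecaster reasoned that the closure should be costly. It reasoned that a small ring holding a weak nitrogen-oxygen bond would replace a strong carbonyl double bond and an azo double bond. The amino group was thought to stabilise the open form further. The forecaster argued that the two ends, each carrying lone pairs, would repel one another, and that no polar pull would help. The product was expected to lie well above the reactant, so the transition state should resemble the product and come late. The closure was pictured as one continuous motion, so the path should run in one stage.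

Two conventions come before the numbers. On the energies, what follows is electronic energy at B3LYP-D3(BJ)/def2-SVP in the gas phase wherever nothing else is named, with each barrier counted from the minimum at the reactant end of the path. On the bonds, the bond orders are of Wiberg's kind, in the IAO basis.

The path can be followed through the new bond between the methyl-bearing nitrogen and the carbonyl oxygen. Where does its top lie, and how close have the two atoms come there? In the calculation, at 62% of the stretch of the path in which the bonds change the electronic energy at B3LYP-D3(BJ)/def2-SVP in the gas phase is 60.0 kcal/mol above the minimum at the reactant end of the path, with N8-O2 at 1.88 Å (bond order 0.56). This point is the saddle point of the closure, at which the reacting atoms form a ring of four atoms. Concerning its place on the path: the blind forecast that the transition state would be late holds: judged by how far the bond changes have come, the transition state is late.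

How high is the climb to this point? The geometry's own level yields a 60.0 kcal/mol barrier in electronic energy above the minimum at the reactant end of the path at B3LYP-D3(BJ)/def2-SVP in the gas phase. A single-point energy on the same geometries gives a 60.8 kcal/mol barrier in electronic energy above the minimum at the reactant end of the path at ωB97M-V/def2-TZVP//B3LYP-D3(BJ)/def2-SVP in the gas phase. As to the height, the blind forecast of 50.0 kcal/mol for the barrier in electronic energy above the minimum at the reactant end of the path at B3LYP-D3(BJ)/def2-SVP in the gas phase was 10.0 kcal/mol too low.

Beyond the top, the thing to look at is again the distance between N8 and O2, now close to the end of the stretch, and the energy that remains there. The computed path shows that at 96% of the stretch of the path in which the bonds change the electronic energy at B3LYP-D3(BJ)/def2-SVP in the gas phase is 54.3 kcal/mol above the minimum at the reactant end of the path, with N8-O2 at 1.62 Å (bond order 0.84). What is left is the question of how the path is divided. The blind forecast that the path would run in one stage holds: the path runs in one stage.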